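What sits on or next to the reacting atoms here? You can read it off the reaction as drawn: `N#C[c:5]1[cH:9][cH:3]o[cH:6]1.N#C[C:7]#[CH:2]>>N#C[C:5]1=[CH:9][C@H:3]2O[C@@H:6]1[CH:2]=[C:7]2C#N`. As drawn, from left to right, this step is a Diels-Alder reaction with an alkyne as the dienophile.

Look at the ring, `N#C[c:5]1[cH:9][cH:3]o[cH:6]1`. It is a furan, with five ring atoms: the oxygen, C3, C9, C5 and C6. You find C3 and C6 on either side of the oxygen, and each bears a hydrogen. C9 stands beside C3 and also bears a hydrogen. C5 stands between C9 and C6 and carries a cyano group, so that group sits on the atom right beside C6.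

Now the partner, `N#C[C:7]#[CH:2]`. Its triple bond is C7-C2. C7 bears a cyano group, and C2 bears a hydrogen.

Which atoms join? C3 joins C7, and C6 joins C2, so you have two bonds forming: C3-C7 and C6-C2. The cyano-bearing C7 thus becomes a neighbour of C3, and the hydrogen-bearing C2 becomes a neighbour of C6. What ring do the reacting atoms make at the transition state? A ring of six atoms.

What happens to the other bonds? In the furan ring, C3-C9 drops to a single bond, and so does C5-C6. C9-C5 rises to a double bond. C7-C2 goes from a triple bond to a double bond.

And what do you have in the product, `N#C[C:5]1=[CH:9][C@H:3]2O[C@@H:6]1[CH:2]=[C:7]2C#N`? It holds a new six-membered carbon ring, with the oxygen as a bridge between C3 and C6. Each of those two atoms now bears a hydrogen, the oxygen and two ring carbons, while C5 and C7 each keep their cyano group.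

The geometries come from B3LYP-D3(BJ)/def2-SVP; the barriers, electronic energies in the gas phase, count from the separated molecules. At B3LYP-D3(BJ)/def2-SVP this step's barrier is 17.9 kcal/mol, at ωB97M-V/def2-TZVP 24.0 kcal/mol: a move by +6.1 kcal/mol. Over 78 steps of the class, computed alike, that change has a median of +5.5 kcal/mol; its middle eight tenths run from +3.9 kcal/mol to +7.8 kcal/mol: this step lies inside that span. In eight of ten or more of these steps the class's median, added to the barrier at B3LYP-D3(BJ)/def2-SVP, gave the barrier at ωB97M-V/def2-TZVP to within 2.3 kcal/mol: on a next step of the class computed alike allow for that much. For this step too the sum came within the allowance: 23.4 kcal/mol, 0.6 kcal/mol from its barrier at ωB97M-V/def2-TZVP; without the median added the miss is 6.1 kcal/mol; this step is one of the 78 steps counted.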